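Two bonds have to break in `O=[S:6]1(=O)[CH2:7][CH:2]=[CH:5][CH:9]=[C:3](c2ncco2)[CH2:10]1>>O=[S:6]=O.c1coc([C:3](/[CH:9]=[CH:5]\[CH:2]=[CH2:7])=[CH2:10])n1`: C7-S6 and C10-S6. No pair of atoms gains a new bond. The reactant is a ring of seven atoms, one sulfur and six carbons, with two oxygens on the sulfur. A further ring of five atoms, holding oxygen and nitrogen, is a substituent on that ring. S6 is bonded to the methylene ends C7 and C10, and the substituent stands on C3. S6 leaves with its two oxygens, and the carbons of the ring stay behind as an open chain. Along that chain, C7-C2, C5-C9 and C3-C10 rise to double bonds, while C2-C5 and C9-C3 drop to single bonds. As drawn, from left to right, this step is a cheletropic loss of sulfur dioxide from a 2,7-dihydrothiepine 1,1-dioxide to a hexa-1,3,5-triene whose middle double bond is cis along the chain.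

Which number, then, is the barrier of this step? From which minimum is the height of its saddle point counted, what happens to that height when the same structures are taken to other levels of theory, and what does a continuum medium do to it? Unless something else is named, an energy here is an electronic energy at ωB97M-V/def2-TZVP on geometries from B3LYP-D3(BJ)/def2-SVP in the gas phase and a barrier is counted from the reactant at its lowest located minimum. The calculation finds a barrier that comes to 37.3 kcal/mol above the reactant at its lowest located minimum, in electronic energy at ωB97M-V/def2-TZVP//B3LYP-D3(BJ)/def2-SVP in the gas phase. The reactant end of the path has a minimum of its own, a separate starting point for the count. From that minimum, the same saddle point has a barrier that comes to 36.7 kcal/mol above the minimum at the reactant end of the path, in electronic energy at ωB97M-V/def2-TZVP//B3LYP-D3(BJ)/def2-SVP in the gas phase.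

The structures can stay fixed while the energy method changes, and each method then assigns its own height to one and the same saddle point. Side by side, on the geometries optimised at B3LYP-D3(BJ)/def2-SVP, the saddle point's and those of the minima on both sides, the barrier in electronic energy above the reactant at its lowest located minimum in the gas phase comes to 20.3 kcal/mol at B3LYP-D3(BJ)/def2-SVP, 28.7 kcal/mol at PBE0-D3(BJ)/def2-SVP, 30.7 kcal/mol at ωB97X-D/def2-SVP and 37.3 kcal/mol at ωB97M-V/def2-TZVP. The level that supplied the geometries serves as the reference for two further comparisons. Set against B3LYP-D3(BJ)/def2-SVP, PBE0-D3(BJ)/def2-SVP//B3LYP-D3(BJ)/def2-SVP raises the barrier, counted from the reactant at its lowest located minimum, by 8.4 kcal/mol; both barriers are in electronic energy in the gas phase. Set against B3LYP-D3(BJ)/def2-SVP, ωB97X-D/def2-SVP//B3LYP-D3(BJ)/def2-SVP raises the barrier, counted from the reactant at its lowest located minimum, by 10.4 kcal/mol; both barriers are in electronic energy in the gas phase.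

What does a surrounding continuum do to the same saddle point? Going from the gas phase to a conductor-like polarizable continuum model of acetonitrile at B3LYP-D3(BJ)/def2-SVP, in electronic energy, raises the barrier, counted from the reactant at its lowest located minimum, by 1.2 kcal/mol, and going from the gas phase to the SMD (solvation model based on density) continuum model of acetonitrile at B3LYP-D3(BJ)/def2-SVP, in electronic energy, raises the barrier, counted from the reactant at its lowest located minimum, by 1.4 kcal/mol. And with a second solvent, again in two models? Going from the gas phase to a conductor-like polarizable continuum model of toluene at B3LYP-D3(BJ)/def2-SVP, in electronic energy, moves the barrier, counted from the reactant at its lowest located minimum, by 0.7 kcal/mol: the two values count as about the same, and going from the gas phase to the SMD (solvation model based on density) continuum model of toluene at B3LYP-D3(BJ)/def2-SVP, in electronic energy, moves the barrier, counted from the reactant at its lowest located minimum, by 0.8 kcal/mol: the two values count as about the same.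

Where does the step lead? The path has a reaction energy that comes to 12.2 kcal/mol between the minima at the two ends of the path, in electronic energy at B3LYP-D3(BJ)/def2-SVP in the gas phase. The step ends with a reaction energy that comes to 22.0 kcal/mol between the minima at the two ends of the path, in electronic energy at ωB97M-V/def2-TZVP//B3LYP-D3(BJ)/def2-SVP in the gas phase.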